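A: Start with the ring in `C[N:4]1[C:9](=[O:3])[C:6](=O)[C:8](Cl)=[C:7]1C=O>>C/[N:4]=[C:7](\C=O)[C:8](Cl)=[C:6]=O.[C-:9]#[O+:3]`. N4 carries a methyl group and stands between C9 and C7. C9 is a carbonyl carbon bearing O3, and its neighbour C6 is another carbonyl carbon. C8 carries the chlorine, and C7, doubly bonded to C8, carries the formyl group.

B: Which bonds must break?

A: N4-C9 breaks and C9-C6 breaks, and that takes C9 and O3 out of the five-membered ring as `[C-]#[O+]`. In the drawing, N4-C7 rises to a double bond, C6-C8 rises to a double bond, C9-O3 rises to a triple bond, and C8-C7 drops to a single bond. What remains is the open chain `C/N=C(\C=O)C(Cl)=C=O`.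

A: The step drawn here, read from left to right, is a loss of carbon monoxide from a pyrrole-2,3-dione to an imidoylketene.

B: Where was the geometry found?

A: The saddle point and the minima on both sides were optimised at B3LYP-D3(BJ)/def2-SVP in gas phase. Every other level here is a single point on those geometries.

B: Then the questions are these. How high is the barrier at the geometry's own level? What do the other two levels give for this same saddle point? And how far does each of them stand from the geometry's own level?

A: Energies need a frame: unless something else is named, an energy here is an electronic energy at B3LYP-D3(BJ)/def2-SVP in the gas phase and a barrier is counted from the reactant at its lowest located minimum. This saddle point carries a barrier that comes to 52.3 kcal/mol above the reactant at its lowest located minimum, in electronic energy at B3LYP-D3(BJ)/def2-SVP in the gas phase.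

B: And the single points?

A: The calculation gives a barrier that comes to 50.1 kcal/mol above the reactant at its lowest located minimum, in electronic energy at B3LYP/6-31G(d)//B3LYP-D3(BJ)/def2-SVP in the gas phase. The next single point yields a barrier that comes to 49.0 kcal/mol above the reactant at its lowest located minimum, in electronic energy at M06-2X/6-311+G(d,p)//B3LYP-D3(BJ)/def2-SVP in the gas phase.

B: What of the reaction energies, in the same order of levels?

A: The step comes with a reaction energy that comes to 44.8 kcal/mol between the separate, relaxed molecules of the two sides, in electronic energy at B3LYP-D3(BJ)/def2-SVP in the gas phase. The first single point has a reaction energy that comes to 37.7 kcal/mol between the separate, relaxed molecules of the two sides, in electronic energy at B3LYP/6-31G(d)//B3LYP-D3(BJ)/def2-SVP in the gas phase. The other one has a reaction energy that comes to 35.2 kcal/mol between the separate, relaxed molecules of the two sides, in electronic energy at M06-2X/6-311+G(d,p)//B3LYP-D3(BJ)/def2-SVP in the gas phase.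

B: Now the barrier, level against the geometry's own level.

A: Going from B3LYP-D3(BJ)/def2-SVP to B3LYP/6-31G(d)//B3LYP-D3(BJ)/def2-SVP, in electronic energy in the gas phase, lowers the barrier, counted from the reactant at its lowest located minimum, by 2.2 kcal/mol.

B: And the remaining level?

A: Going from B3LYP-D3(BJ)/def2-SVP to M06-2X/6-311+G(d,p)//B3LYP-D3(BJ)/def2-SVP, in electronic energy in the gas phase, lowers the barrier, counted from the reactant at its lowest located minimum, by 3.3 kcal/mol.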